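`[CH2:7]1[CH2:6][CH:3]([CH2:1][CH2:5][N:4]1C1(C)CCN(CC1)C(c1c(C)cccc1C)=O)[N:2](Cc1ccccc1)C(C1CC1)=O`

Look first at what hangs on the moving ring. N4 carries the quaternary carbon of a second piperidine, which also holds a methyl group and whose own nitrogen bears a dimethylbenzoyl group. C3 carries N2, an amide nitrogen with a benzyl arm and a cyclopropanecarbonyl arm. Here is the whole molecule: `[CH2:7]1[CH2:6][CH:3]([CH2:1][CH2:5][N:4]1C1(C)CCN(CC1)C(c1c(C)cccc1C)=O)[N:2](Cc1ccccc1)C(C1CC1)=O` You asked how this ring moves and what that costs. The moving part runs C7-C6-C3-C1-C5-N4, and the bond from N4 back to C7 closes the ring. What happens here is a piperidine ring moving out of its chair. The chair is the one in which N2 on C3 is equatorial. The two minima are a chair and a twist-boat. Both energies and geometries were taken from the neural network potential OrbMol v2.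

The forecaster, given the drawing and the motion alone, started from the parent cyclohexane, whose chair climbs to a half-chair-like crest on the way to a twist-boat. Swapping one carbon for N4 looked likely to soften the torsions around that atom, with a lone pair in place of hydrogens and with shorter carbon-nitrogen bonds, and both energies were thought to come down a little. The tertiary carbon on N4 seemed crowded against C5 and C7, and flattening at the nitrogen was expected to relieve some of that strain at the crest and in the product. At the other end, a twist-boat with C3 and N4 at opposite ends seemed able to keep both substituents pseudo-equatorial, leaving eclipsing along C6-C7 and C1-C5 as the main penalty. The dimethylbenzoyl group was taken for a spectator, and the dispersion contacts of the benzyl ring were thought likely to persist if the arms followed the ring. The forecaster therefore committed to a barrier near the parent value and a twist-boat a little below the parent value.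

The zero is the first minimum, in gas-phase electronic energy, except where stated. The calculation puts the crest at a barrier of 10.9 kcal/mol in electronic energy. A single starting conformer stands behind the barrier. The forecast of 10.3 kcal/mol for the barrier in electronic energy lay 0.6 kcal/mol too low. The end lies 2.7 kcal/mol above the start in electronic energy. The guess of 4.8 kcal/mol for end minus start in electronic energy turned out 2.1 kcal/mol too high. The same run gives 10.8 kcal/mol as the free energy of activation at 298 K (Grimme's treatment of low modes) and 8.2 kcal/mol in electronic energy for the reverse step. The total pucker of the ring goes from 0.54 Å in the chair to 0.53 Å at the transition state and to 0.80 Å in the twist-boat. The sum of the three bond angles at N4 reads 351° at the transition state, against about 345° in the chair and about 340° in the twist-boat. The guess that N4 would flatten held at the crest, but not in the twist-boat. The potential approximates ωB97M-V in def2-TZVPD. In free energy at 298 K, end minus start is 1.7 kcal/mol. This is the first leg of a ring inversion; the way on to the other chair was not computed.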